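Look first at what sits on the reacting atoms. In the azide `C[N:7]=[N+:3]=[N-:2]` the nitrogen N7 carries a methyl group, and N2 is the free end of the chain. In the alkene `[CH2:4]=[C:5](COC)C(=O)OC` C4 is a plain methylene end, while C5 carries both the ester group and the methoxymethyl group. What has to happen? N7-C4 forms and N2-C5 forms, so a ring closes, and you get `COC[C@@]1(C(=O)OC)CN(C)N=N1`.

How high would you put the climb from the drawings alone? A forecaster reasoned that the ester group next to the double bond should ease the attack of the azide. It expected, however, that joining N2 to the carbon with two substituents would make the approach tighter and push the barrier above that of a simpler acrylate. For the reaction energy the forecaster reasoned that two new single bonds are bought with pi bonds alone, so the step should release energy. It thought that the doubly substituted ring carbon and the lost conjugation of the ester group would take a little of that away.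

Now to the numbers, and a convention comes before them: energies are given in electronic energy at ωB97M-V/def2-TZVP//B3LYP-D3(BJ)/def2-SVP in the gas phase, unless something else is named, and a barrier is counted from the separated molecules. For the saddle point, with its ring of five reacting atoms, the calculation finds a 15.6 kcal/mol barrier in electronic energy above the separated molecules at ωB97M-V/def2-TZVP//B3LYP-D3(BJ)/def2-SVP in the gas phase. On the barrier, the blind forecast of 24.0 kcal/mol for the barrier in electronic energy above the separated molecules at ωB97M-V/def2-TZVP//B3LYP-D3(BJ)/def2-SVP in the gas phase came out 8.4 kcal/mol too high. Across the whole step you have a reaction energy of -30.9 kcal/mol in electronic energy between the separate, relaxed molecules of the two sides at ωB97M-V/def2-TZVP//B3LYP-D3(BJ)/def2-SVP in the gas phase. The blind forecast of -29.0 kcal/mol for the reaction energy in electronic energy between the separate, relaxed molecules of the two sides at ωB97M-V/def2-TZVP//B3LYP-D3(BJ)/def2-SVP in the gas phase came out 1.9 kcal/mol too high, which counts as a hit.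

Is that the only figure you can quote for this saddle point? Change the kind of energy and see. Zero-point energy is the vibrational energy that a molecule keeps even in its lowest state. With it included you read a 17.1 kcal/mol barrier in electronic energy with zero-point energy above the separated molecules at ωB97M-V/def2-TZVP//B3LYP-D3(BJ)/def2-SVP in the gas phase. The enthalpy version is a 16.4 kcal/mol barrier in enthalpy above the separated molecules at ωB97M-V/def2-TZVP//B3LYP-D3(BJ)/def2-SVP in the gas phase. Then comes the free energy, with a 29.8 kcal/mol barrier in free energy (harmonic, 1 atm) above the separated molecules at ωB97M-V/def2-TZVP//B3LYP-D3(BJ)/def2-SVP in the gas phase. Treat the low modes differently and you obtain a 30.4 kcal/mol barrier in free energy (low modes after Grimme, 1 atm) above the separated molecules at ωB97M-V/def2-TZVP//B3LYP-D3(BJ)/def2-SVP in the gas phase. Change the standard state as well and you arrive at a 28.5 kcal/mol barrier in free energy (low modes after Grimme, 1 M) above the separated molecules at ωB97M-V/def2-TZVP//B3LYP-D3(BJ)/def2-SVP in the gas phase.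

And from where do you count? The two partners form a complex on their way in, and from that starting point the same saddle point stands as a 20.2 kcal/mol barrier in electronic energy above the complex of the two partners at ωB97M-V/def2-TZVP//B3LYP-D3(BJ)/def2-SVP in the gas phase.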